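Which groups sit on the reacting atoms can be read off the drawn reaction: `COC(=O)C[NH2+:4][BH3-:3].COC[CH:1]=[O:7]>>COC(=O)C[NH:4][BH2:3].COC[CH2:1][OH:7]`. The step drawn here, read from left to right, is a transfer of two hydrogens from an amine borane to a carbonyl group. In `COC(=O)C[NH2+:4][BH3-:3]` the nitrogen N4 bears a formal positive charge and is bonded to the boron B3, which bears a formal negative charge. Besides B3, N4 carries H4, a second hydrogen and a methylene group that links it to the carbonyl carbon of a methyl ester. B3 carries H3 and two further hydrogens. In `COC[CH:1]=[O:7]` the carbonyl carbon C1 is doubly bonded to O7 and carries one hydrogen and a methylene group with a methoxy group on it. H4 passes from N4 to O7, and H3 passes from B3 to C1: H4-N4 and B3-H3 break, while H4-O7 and H3-C1 form. C1-O7 drops to a single bond. The products are drawn as `COC(=O)C[NH:4][BH2:3]`, where N4 and B3 have no formal charge, and `COC[CH2:1][OH:7]`, where O7 is the oxygen of a hydroxyl group and C1 is a methylene carbon bearing the former H3. As its zero a barrier has the separated molecules; nothing was optimised in a solvent model: the gas-phase geometries are kept, and the energy in such a model is computed on them as they are; one level serves throughout, B3LYP-D3(BJ)/def2-SVP, and the energies are electronic. This step's barrier is 6.4 kcal/mol in a conductor-like polarizable continuum model of acetonitrile and 7.7 kcal/mol in the SMD (solvation model based on density) continuum model of acetonitrile: the change of model shifts the barrier by +1.3 kcal/mol. Looking at all 292 counted steps of this class, the median shift of the barrier is +1.4 kcal/mol; eight of ten lie between +1.1 kcal/mol and +1.6 kcal/mol; this step, itself counted, lies within that span. If a further step of this class is in question, the class's rule gives that step's barrier in the SMD model of acetonitrile as the one in the conductor-like model of acetonitrile plus 1.4 kcal/mol; the margin on that is 0.3 kcal/mol, the farthest that the span runs from its median; the margin is on the shift alone, not on how true either model is. Taking this step as the case, 6.4 kcal/mol plus 1.4 kcal/mol is 7.8 kcal/mol; the barrier computed in the SMD model of acetonitrile is 7.7 kcal/mol; the two lie 0.1 kcal/mol apart, inside the margin; with nothing added the gap would be 1.3 kcal/mol.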